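Here is the step, and the bonds come first: `[Pd:4](<-[P:2](C(C)(C)C)(C)C(C)(C)C)([C@@H:1]([CH2:3]c1nc(c(nc1NCC=C)N)C(=O)N=C(N)N)C(OC)=O)[Br:5]>>[PdH:4]<-1(<-[P:2](C)(C(C)(C)C)C(C)(C)C)(<-[CH:3](c2c(NCC=C)nc(c(n2)C(=O)N=C(N)N)N)=[CH:1]1C(=O)OC)[Br:5]` By the drawing, Pd4-H3 forms, and C3-H3 breaks; C3 joins Pd4 as part of the bound alkene. What happens here is the loss of a beta hydrogen from a palladium alkyl to the metal. On the carbon side, C1 carries a methyl ester, and C3 carries a pyrazine ring with an allylamino group, an amino group and an acylguanidine group. All of these groups stay where they are in the drawing, and none of them touches the metal. In the starting complex Pd4 bears di-tert-butylmethylphosphine and bromide. The neural network potential OrbMol v2 supplied both geometries and energies. It is not drawn, but at the start H3 and C3 are already held by Pd4, an agostic contact.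

The forecast was made blind: the forecaster saw the drawing, the type of step and a note on the start, and no number. It reasoned that with the last site on this neutral, square-like palladium alkyl already filled, much of the approach had been paid for and no ligand had to leave, which left a short slide of H3 from C3 onto Pd4 while C1 and C3 tilted towards a side-on alkene. It judged the Pd4-C1 bond weakened by the phosphine opposite, an unhappy pairing of strong donors, and it saw room for a strong Pd4-H3 bond opposite the weakly donating bromide. It also took the electron-poor ring on C3 and the ester on C1 to weaken C3-H3 and to make the new alkene a good acceptor of electrons back from the metal. Against that it weighed the phosphine and the large ring pressing on the metal as C3 moved in, a hydride product of only modest stability and a possible twist of the ring, and it counted these as small additions. It settled on a small barrier and a saddle point that came late for palladium and hydrogen, with Pd4-H3 just longer than its final length and C3-H3 well stretched but not fully broken, the hydrogen still shared.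

Here is what the calculation found. H3 is the atom that travels from carbon to metal, and its contacts come first. In the starting form C3-H3 is 1.22 Å, at the top of the barrier 1.66 Å. The guess of 1.45 Å for C3-H3 in the transition structure proved 0.21 Å too short. At the top of the barrier Pd4-H3 is 1.54 Å, in the final form 1.52 Å. The forecast of 1.60 Å for Pd4-H3 in the transition structure came out 0.06 Å too long. The angle C3-H3-Pd4 is 88° at the top of the barrier and 72° in the final form.

Next come the atoms that stay on the metal through the slide. Pd4-C3 is 2.26 Å in the starting form and 2.23 Å at the top of the barrier. At the top of the barrier Pd4-C1 stands at 2.16 Å; it is 2.06 Å in the starting form and 2.26 Å in the final form. At the top of the barrier Pd4-P2 measures 2.31 Å; it is 2.36 Å in the starting form and 2.27 Å in the final form. Pd4-Br5 comes to 2.51 Å at the top of the barrier, against 2.46 Å in the starting form and 2.55 Å in the final form. The link between the carbons starts as the single bond of the alkyl and ends as the alkene. C1-C3 is 1.48 Å in the starting form, 1.41 Å at the top of the barrier and 1.37 Å in the final form. At the end the two groups on the bound alkene stand on one side of the double bond. At the start C1 stands across Pd4 from P2, at the end the former H3 from Br5, and no rearranged form was computed.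

Now for the energies, the part a colleague asks about first. OrbMol v2 was fitted to ωB97M-V/def2-TZVPD; a small network taught at that level on like steps corrected its electronic energies. The electronic energies hold no zero-point energy, while a hydrogen moves in this step. Gas-phase electronic energy is meant, measured from the starting form. The forward step takes a climb of 2.9 kcal/mol to the saddle point. The barrier rests on a single initial conformer. The guess for the barrier, 4.5 kcal/mol, was 1.6 kcal/mol too high. The end lies at 0.6 kcal/mol against the start, which counts as level. One barrier of the step, forward or back, is near the error of the method. The remaining steps of the cycle were not calculated.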